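Look at the two molecules as drawn, `CC[C:1]#[N+:7][CH2-:2]` and `C[C:5](C(F)(F)F)=[CH2:4]`, and see what sits on each reacting atom. In the first, C1 carries an ethyl group and is bonded to N7, and C2 is a bare methylene end on the other side of N7. N7 has the formal plus charge and C2 the formal minus charge. In the second, C4 is a bare methylene, C5 bears a methyl group and a trifluoromethyl group, and a double bond joins these two carbons. So each partner offers one carbon with substituents and one without.

How many ways can they join? Two. C1 can bond to C4 while C2 bonds to C5: `CC[C:1]#[N+:7][CH2-:2].C[C:5](C(F)(F)F)=[CH2:4]>>CC[C:1]1=[N:7][CH2:2][C@:5](C)(C(F)(F)F)[CH2:4]1`. That path goes by the name substituted carbon at unsubstituted carbon. Or C1 can bond to C5 while C2 bonds to C4: `CC[C:1]#[N+:7][CH2-:2].C[C:5](C(F)(F)F)=[CH2:4]>>CC[C:1]1=[N:7][CH2:2][CH2:4][C@:5]1(C)C(F)(F)F`. That one is called substituted carbon at substituted carbon. In both, C4-C5 drops to a single bond, C1-N7 drops from a triple to a double bond, and a ring closes through N7. The products differ in where the quaternary C5 stands: next to C2 in the one, next to C1 in the other.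

Which pairing would you bet on with only the structures in front of you? The forecaster reasoned that C2 would act as the nucleophilic end of the dipole, probably mistakenly, since in a simple nitrile ylide that end is usually the nitrile carbon, here C1. It reasoned that the trifluoromethyl group would drain electron density from the double bond and make C4 the carbon a nucleophile would attack. Having taken C2 for the nucleophilic end, the forecaster argued that pairing C2 with C4 and C1 with C5 would suit the polarization of both partners. It thought that the rival pairing would spare the ethyl group on C1 the contact with the substituents on C5, but that this relief would only narrow the gap. The forecaster expected that the substituted carbon at substituted carbon path would have the lower barrier.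

Keep one convention in mind for what comes: the setting, unless another is named: electronic energy, ωB97M-V/def2-TZVP//B3LYP-D3(BJ)/def2-SVP, the gas phase, with a barrier measured from the separated molecules. The blind forecast that the substituted carbon at substituted carbon path would have the lower barrier does not hold: the barrier in electronic energy above the separated molecules at ωB97M-V/def2-TZVP//B3LYP-D3(BJ)/def2-SVP in the gas phase on the substituted carbon at substituted carbon path, 2.3 kcal/mol, and that on the substituted carbon at unsubstituted carbon path, 3.1 kcal/mol, are about the same.

How wide is the gap, then? The barrier in electronic energy above the separated molecules at ωB97M-V/def2-TZVP//B3LYP-D3(BJ)/def2-SVP in the gas phase of the substituted carbon at unsubstituted carbon path and that of the substituted carbon at substituted carbon path lie 0.8 kcal/mol apart, which counts as about the same. The substituted carbon at substituted carbon path and the substituted carbon at unsubstituted carbon path lie too close to name a winner.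

So what do the two transition states look like? You need a yardstick for that: the bond orders are of Wiberg's kind, in the IAO basis, at B3LYP-D3(BJ)/def2-SVP. The transition state is early in both paths.

Take the path that joins C1 to C4 and C2 to C5. There, C1-C4 has made 24% of its change in bond order at the transition state of the substituted carbon at unsubstituted carbon path, and C2-C5 has made 19% of its change in bond order. That structure has a synchronicity of 0.87 at the transition state of the substituted carbon at unsubstituted carbon path.

Now turn to the path that joins C1 to C5 and C2 to C4. Here, C1-C5 has made 20% of its change in bond order at the transition state of the substituted carbon at substituted carbon path, and C2-C4 has made 23% of its change in bond order. At the transition state of the substituted carbon at substituted carbon path, C2-C4 and C1-C5 are about equally far along. You can also read off a synchronicity of 0.92 at the transition state of the substituted carbon at substituted carbon path.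

Set the two structures side by side and ask how far each has come overall. The mean share of their change in bond order that the two forming bonds have made at the transition state of the substituted carbon at substituted carbon path, 22%, and that at the transition state of the substituted carbon at unsubstituted carbon path, 21%, are about the same.

Next, step away from the transition states and compare the two products. The reaction energy in electronic energy between the separate, relaxed molecules of the two sides at ωB97M-V/def2-TZVP//B3LYP-D3(BJ)/def2-SVP in the gas phase on the substituted carbon at substituted carbon path, -79.2 kcal/mol, is higher than that on the substituted carbon at unsubstituted carbon path, -80.9 kcal/mol.

One last question: how do the barriers look with the method that built the geometries? The barrier in electronic energy above the separated molecules at B3LYP-D3(BJ)/def2-SVP in the gas phase on the substituted carbon at substituted carbon path, -1.0 kcal/mol, and that on the substituted carbon at unsubstituted carbon path, -0.1 kcal/mol, are about the same.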